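Take a look, all of you, at the ring in `C[C@H:1]1[N:7]=[N:4][CH2:9][CH:2]=[C:5]1C1OCCO1`. It has six atoms, four carbons and two nitrogens. C1 carries a methyl group and one hydrogen. Its neighbour C5 has no hydrogen and carries a dioxolane ring, attached through the carbon that stands between the two oxygens. Next to C5 comes C2 with one hydrogen, and C5-C2 is the one carbon-carbon double bond of the ring. C9 is a methylene group. And the other two ring atoms? They are the nitrogens N7 and N4, joined to each other by a double bond, with N7 bonded to C1 and N4 bonded to C9.

What happens to this ring? Here is the reaction as drawn: `C[C@H:1]1[N:7]=[N:4][CH2:9][CH:2]=[C:5]1C1OCCO1>>C/[CH:1]=[C:5](\C1OCCO1)[CH:2]=[CH2:9].[N:7]#[N:4]`. You can see that two bonds break, C1-N7 and C9-N4, and both are carbon-nitrogen bonds. One of them is at the carbon with the methyl group, the other at the methylene group. N4-N7 rises to a triple bond, and the two nitrogens leave as dinitrogen, `N#N`. What remains of the ring? An open chain of four carbons, C1, C5, C2 and C9. C1-C5 rises to a double bond, C2-C9 rises to a double bond, and C5-C2 drops to a single bond. Count along the ring and you find that all six of its bonds change, while the methyl group and the dioxolane ring stay as they are. The product is the diene `C=C/C(=C/C)C1OCCO1`, with the methyl group on one end carbon, the dioxolane ring on an inner carbon and a bare methylene at the other end.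

So how high is the saddle point between this ring and the diene?

No structure was relaxed in a solvent: each number there rests on single points at the gas-phase geometries and is set against the gas phase; energies are electronic, at B3LYP-D3(BJ)/def2-SVP, the barrier counted from the minimum at the reactant end of the path; 0.5 kcal/mol or less counts as about the same. The calculation gives this step a barrier of 9.2 kcal/mol in the gas phase. For acetonitrile, the conductor-like model raises the barrier by 1.9 kcal/mol; SMD raises it by 2.5 kcal/mol. For toluene, the conductor-like model raises the barrier by 1.1 kcal/mol; SMD raises it by 1.4 kcal/mol. In the conductor-like model the barrier comes out 0.8 kcal/mol higher in acetonitrile than in toluene. By charge is meant the IAO charge. The labelled atoms are, as drawn, the four ring carbons C1, C5, C2 and C9 and the two ring nitrogens N4 and N7; at them C1-N7 and C9-N4 break, C1-C5 and C2-C9 rise to double bonds, N4-N7 rises to a triple bond, and C5-C2 drops to a single bond. Signs aside, the labelled atoms bear about as much charge at the transition state as at the reactant end of the path. In every 100 steps computed alike whose labelled atoms bear about as much charge, signs aside, at the transition state, acetonitrile in the conductor-like model lowers the barrier in 51, raises it in 16 and leaves it about the same in 33: this step belongs to the 16 with the higher barrier; in SMD acetonitrile raises this step's barrier.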